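In `CC(C)/[CH:2]=[S+:9]/[O-:5].CC(C)O[CH:6]=[CH2:7]>>CC(C)O[C@H:6]1[O:5][S:9][C@H:2](C(C)C)[CH2:7]1` the bonds to be made are C2-C7, a new bond between two carbon atoms, and O5-C6, a new bond from oxygen to carbon. Of the bonds to be broken, none goes entirely: C2-S9 drops to a single bond, and C7-C6 drops to a single bond. The step drawn here, read from left to right, is a 1,3-dipolar cycloaddition of a sulfine (a thiocarbonyl oxide) to an alkene. The sulfine is `CC(C)/[CH:2]=[S+:9]/[O-:5]`. Its C2 carries one hydrogen and an isopropyl group and is double-bonded to S9, and S9 bears the formal positive charge and is joined to O5, the oxygen with the formal negative charge. The alkene is `[CH2:7]=[CH:6]OC(C)C`, isopropyl vinyl ether. Its C6 carries one hydrogen and the isopropoxy group, joined through the ether oxygen, and its C7 is a methylene end with two hydrogens. The S9-O5 link is drawn as a single bond on both sides of the arrow, with formal charges on its atoms on the left side alone. As drawn, the sulfine carbon C2 joins the methylene end C7, and the sulfine oxygen O5 joins C6, the carbon with the isopropoxy group. At the saddle point the reacting atoms C2, C7, C6, O5 and S9 form a ring of five atoms, and the shape is exo. The product `CC(C)O[C@@H:6]1[CH2:7][C@@H:2](C(C)C)[S:9][O:5]1` has a five-membered ring of one sulfur, one oxygen and three carbons, and it carries no formal charge. In it C6 bears two oxygens, O5 and the ether oxygen, C2 bears S9 and C7 beside its hydrogen and isopropyl group, and both C2 and C6 are stereocentres. Both barriers are electronic energies in the gas phase, counted from the separated molecules, on geometries from B3LYP-D3(BJ)/def2-SVP. Between M06-2X/def2-TZVP and ωB97M-V/def2-TZVP this step's barrier moves by +0.3 kcal/mol: from 13.8 kcal/mol to 14.1 kcal/mol. Of its class 423 steps are computed alike: for them that move has a median of +0.3 kcal/mol, and eight of ten lie between -0.3 kcal/mol and +0.8 kcal/mol: this step lies inside that span. The class's median move, +0.3 kcal/mol, is small: what counts on a next step of this class computed alike is the allowance: the barrier at M06-2X/def2-TZVP with the median added came within 0.6 kcal/mol of the barrier at ωB97M-V/def2-TZVP in eight of ten or more of these steps. For this step the sum is 14.1 kcal/mol and the barrier at ωB97M-V/def2-TZVP 14.1 kcal/mol: 0.0 kcal/mol apart, within the allowance.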